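The bonds to be made and broken carry their labels in `C[O:4][C@@H:5](C)/[N:3]=[C:8](/C)N>>C[O:4][C@@:8](C)(N)/[N:3]=[CH:5]/C`: C8-O4 forms and C5-O4 breaks. What changes in this step is this: a carbon-oxygen bond forms, a carbon-oxygen bond breaks, a carbon-nitrogen single bond becomes a double bond and a carbon-nitrogen double bond becomes a single bond; the class of this step holds steps that start from one molecule, taken from a public data set and computed anew, that share one pattern of such changes with it. In the steps of one class the same bonds change and the same ones share an atom; the members have at most 9 non-hydrogen atoms.

What kind of molecule starts the step? The reactant `C[O:4][C@@H:5](C)/[N:3]=[C:8](/C)N` is an open-chain amidine of eight non-hydrogen atoms, with N3 single-bonded to C5 and double-bonded to C8.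

Which atom gives up the oxygen? C5 does. It is a stereocentre as drawn and bears a hydrogen, a methyl group, N3 and the methoxy oxygen O4.

Which atom takes the oxygen? C8, the other carbon on N3. Besides N3 it bears a methyl group and an amino group, and no hydrogen.

How do the reacting atoms stand to one another? O4 and C8 are unbonded in the reactant, and C5 and C8 are both bonded to N3. At the saddle point O4, C5, N3 and C8 form a ring of four atoms.

What is new in the product `C/[CH:5]=[N:3]/[C@:8](C)(N)[O:4]C`? C8-O4 is the new bond, C5-N3 rises to a double bond and C8-N3 drops to a single bond. C8 now bears the methoxy group, a methyl group, the amino group and N3, and it is the stereocentre of the product. C5 bears a hydrogen and a methyl group beside its double bond to N3.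

B3LYP-D3(BJ)/def2-SVP, gas phase, for energies, geometries and harmonic frequencies alike; in this class one molecule passes through the saddle point, and both barriers count from the minimum at the reactant end of the path. At absolute zero the vibrations still hold energy, the zero-point energy; its change up to the saddle point corrects the electronic barrier. This step's barrier is 56.6 kcal/mol in electronic energy and 53.5 kcal/mol with zero-point energy: a correction of -3.1 kcal/mol. Among 66 steps of this class the correction runs from -2.8 kcal/mol to -1.3 kcal/mol in four cases of five, with -2.2 kcal/mol as its median; the step told here lies under that range. With only the electronic barrier of a further step in hand: take off 2.2 kcal/mol, keep 0.9 kcal/mol as margin; at least four of five counted steps lay inside. What the median correction gives here, 54.4 kcal/mol, misses the computed 53.5 kcal/mol by 0.9 kcal/mol: inside the margin; the margin is the longer of that range's two sides from the median, so a step beyond the end nearer the median can still lie inside it.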